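Two bonds are at issue in this drawing: `c1[n:7]c2cc(nn2c(NCCCC)n1)-c1ccccc1.[CH3:1][Br:2]>>c1[n+:7](c2cc(nn2c(n1)NCCCC)-c1ccccc1)[CH3:1].[Br-:2]`. N7-C1 forms and C1-Br2 breaks. The change drawn is an SN2 attack on an alkyl halide by the ring nitrogen of a pyridine-type heteroarene.

C1 is the carbon of the methyl group, and it carries three hydrogens and Br2. N7 is a nitrogen of the six-membered ring, bonded to a ring carbon with one hydrogen and to a carbon shared with the five-membered ring. The butylamino group stands on the carbon opposite N7 in the six-membered ring, and the phenyl group stands on the five-membered ring. Neither group sits on N7 or on an atom next to it. In the reactants no atom bears a formal charge. In the products N7 bears a formal positive charge and Br2 is a bromide anion.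

What has to be known about the transition state? Where does C1 stand between N7 and Br2? Any answer needs two reference lengths, one from each side of the reaction. The computation yields a C1-Br2 distance of 1.94 Å in the path's first minimum, and N7-C1 at 1.47 Å at the end of the path. Now the saddle point itself, set beside those two pictures: the computed structure has lengths of 1.89 Å for N7-C1 and 2.51 Å for C1-Br2 at the transition state. What angle do the three atoms make there? The same structure has an angle N7-C1-Br2 of 179° at the saddle.

A length between two different pairs of atoms is one measure, and bonding can be given a number of its own: here, GFN2-xTB gave both the charges and the Wiberg bond orders. What are the values for the two changing bonds? The transition state has N7-C1 with a bond order of 0.41 at the saddle and C1-Br2 with a bond order of 0.52.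

The two sides of the drawing differ in formal charge, which raises another question. Where does the charge lie between the partners at the transition state? In the calculation, the substrate has given up charge at the transition state, and the bromomethane has taken up charge at the saddle point.

One question remains open: how high is this saddle point? The energies and structures rest on a neural network potential, OrbMol v2. Now for the energy: the zero is the complex of both partners, with gas-phase free energy (1 atm, 298 K, low modes treated after Grimme), unless noted. The step has a barrier of 33.1 kcal/mol. A single initial conformer underlies the barrier. The potential imitates ωB97M-V with def2-TZVPD.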